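`COC(=O)C[C@@:6]1(c2ccccc2)[CH2:5][C:3](=O)[O:2]1`

As drawn, the substituents of this step stand on one carbon of the ring, C6, which bears a phenyl group and a methylene that carries a methyl ester group; the reaction reads `COC(=O)C[C@@:6]1(c2ccccc2)[CH2:5][C:3](=O)[O:2]1>>COC(=O)C[C:6](c1ccccc1)=[O:2].O=[C:3]=[CH2:5]`. As drawn, from left to right, this step is a [2+2] cycloreversion of a beta-lactone to a ketene and a carbonyl compound. The reactant `COC(=O)C[C@@:6]1(c2ccccc2)[CH2:5][C:3](=O)[O:2]1` holds a four-membered ring of three carbons and one oxygen. Around that ring the labels run C6, C5, C3, O2 and back to C6. C5 is a methylene: it bears two hydrogens and has C6 and C3 as its carbon neighbours. C3 is the carbonyl carbon of the lactone, and its carbonyl oxygen lies outside the ring. O2 is the ring oxygen, bonded to C3 and to C6. C6 holds four different groups, O2, C5, the phenyl group and the ester-bearing methylene, and it is a stereocentre as drawn. The ester carbonyl stands one methylene away from C6 and belongs to none of the bonds that change.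

Two ring bonds break, C5-C6 and O2-C3. They lie opposite each other in the ring, so the ring divides into two fragments of two ring atoms each. C6-O2 rises to a double bond, and C5-C3 rises to a double bond. In the ketone `COC(=O)C[C:6](=[O:2])c1ccccc1`, C6 is now a trigonal carbonyl carbon that bears the phenyl group and the ester-bearing methylene. In the ketene `[CH2:5]=[C:3]=O`, C3 now bears its oxygen and a double bond to C5, the methylene end. Electronic energies in the gas phase, barriers from the reactant at its lowest located minimum; both levels on geometries from B3LYP-D3(BJ)/def2-SVP. 54.8 kcal/mol at M06-2X/def2-TZVP, 56.0 kcal/mol at ωB97M-V/def2-TZVP: this step's barrier moves by +1.2 kcal/mol between the two. Eight of ten of the 164 steps of its class computed alike show a move between +0.1 kcal/mol and +1.6 kcal/mol, with a median of +0.7 kcal/mol: this step lies inside that span. Add the class's median to a barrier at M06-2X/def2-TZVP: in eight of ten or more of these steps the sum lay within 0.9 kcal/mol of the barrier at ωB97M-V/def2-TZVP; on a next step of the class allow for as much. This step's own sum, 55.5 kcal/mol, misses its barrier at ωB97M-V/def2-TZVP by 0.5 kcal/mol: within the allowance; without the median added the miss is 1.2 kcal/mol; this step is one of the 164 steps counted.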